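We write the step on the board first: `C1COC([C:2]#[N+:8][S-:6])O1.C[C:7](C)=[N:3]C(F)(F)F>>C[C:7]1(C)[C:2](C2OCCO2)=[N:8][S:6][N:3]1C(F)(F)F`.

Two bonds have to be made, C2-C7 and S6-N3, and the drawing has none that has to be broken outright. Two others stay in place with a different drawn order: C2-N8 is triple on the left and double on the right, and C7-N3 is double on the left and single on the right. Let us look at what each atom carries. C2 bears the five-membered ring with its two oxygens, C7 bears two methyl groups, and N3 bears the trifluoromethyl group. On the left, S6 is the terminal atom with the formal negative charge, and N8 stands between it and C2 with the formal positive charge. On the right, C7, C2, N8, S6 and N3 make up a five-membered ring.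

The step drawn here, read from left to right, is a 1,3-dipolar cycloaddition of a nitrile sulfide to an imine. This way round is one of two ways in which these two partners could add; calculation alone does not settle which way such partners take in an experiment.

We take the saddle point for this way round, and the minima on both sides, as optimised at B3LYP-D3(BJ)/def2-SVP; every other level we talk about today is a single point on those geometries. How high does the saddle point stand above the two separated molecules? How much of that number belongs to the level we choose? What does a change of basis set alone do to it, and what a change of both functional and basis set?

Before we write any energy on the board, we fix the convention: the setting, unless another is named: electronic energy, B3LYP-D3(BJ)/def2-SVP, the gas phase, with a barrier measured from the separated molecules.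

Let us take the shifts before the barriers. First comes a change of basis set alone: set against B3LYP-D3(BJ)/def2-SVP, B3LYP-D3(BJ)/6-31G(d)//B3LYP-D3(BJ)/def2-SVP raises the barrier, counted from the separated molecules, by 1.4 kcal/mol; both barriers are in electronic energy in the gas phase. A second change of basis set alone comes next: set against B3LYP-D3(BJ)/def2-SVP, B3LYP-D3(BJ)/def2-TZVP//B3LYP-D3(BJ)/def2-SVP raises the barrier, counted from the separated molecules, by 5.2 kcal/mol; both barriers are in electronic energy in the gas phase. Then we change functional and basis set at once: set against B3LYP-D3(BJ)/def2-SVP, M06-2X/6-311+G(d,p)//B3LYP-D3(BJ)/def2-SVP raises the barrier, counted from the separated molecules, by 5.6 kcal/mol; both barriers are in electronic energy in the gas phase.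

With the shifts on the board, we write the barriers themselves in the same order of levels, beginning at the geometry's own. The barrier in electronic energy above the separated molecules in the gas phase, always with the saddle point and the minima on both sides as optimised at B3LYP-D3(BJ)/def2-SVP, comes to 8.9 kcal/mol at B3LYP-D3(BJ)/def2-SVP, 10.3 kcal/mol at B3LYP-D3(BJ)/6-31G(d), 14.1 kcal/mol at B3LYP-D3(BJ)/def2-TZVP and 14.5 kcal/mol at M06-2X/6-311+G(d,p).

The two ends of the step are still open: what separates the reactants from the product at each of these levels? We begin again with the geometry's own level, where the calculation has a reaction energy that comes to -28.6 kcal/mol between the separate, relaxed molecules of the two sides, in electronic energy at B3LYP-D3(BJ)/def2-SVP in the gas phase. Next in our order stands a reaction energy that comes to -27.2 kcal/mol between the separate, relaxed molecules of the two sides, in electronic energy at B3LYP-D3(BJ)/6-31G(d)//B3LYP-D3(BJ)/def2-SVP in the gas phase. The third entry is a reaction energy that comes to -23.4 kcal/mol between the separate, relaxed molecules of the two sides, in electronic energy at B3LYP-D3(BJ)/def2-TZVP//B3LYP-D3(BJ)/def2-SVP in the gas phase. Our closing line on the board carries a reaction energy that comes to -31.7 kcal/mol between the separate, relaxed molecules of the two sides, in electronic energy at M06-2X/6-311+G(d,p)//B3LYP-D3(BJ)/def2-SVP in the gas phase.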